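Question: which molecules meet in this step, which bonds are new on the product side, and which bonds are gone?

In `CC(=O)[N-:4]/[N+:3](C)=[N:7]/C(F)(F)F`, an acetyl group sits on N4, which carries the formal negative charge, a methyl group sits on the central nitrogen N3, which carries the formal positive charge, and a trifluoromethyl group sits on N7, which is joined to N3 by a double bond. In `CS[C:2]#[CH:8]`, a methylthio group sits on C2 and a hydrogen on C8, and a triple bond joins these two carbons. The right side holds one molecule, `CS[C:2]1=[CH:8][N:4](C(C)=O)[N:3](C)[N:7]1C(F)(F)F`. As drawn, from left to right, this step is a 1,3-dipolar cycloaddition of an azimine to an alkyne.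

The product is a ring of five atoms, three nitrogens in a row and two carbons, running C2, C8, N4, N3, N7 and back to C2. Two bonds are new on the product side. N7-C2 forms between the nitrogen with the trifluoromethyl group and the alkyne carbon with the sulfur. N4-C8 forms between the nitrogen with the acetyl group and the alkyne carbon with the hydrogen. Atoms stay with their partners, and what is gone is bond multiplicity: N7-N3 drops to a single bond, and C2-C8 drops from a triple bond to a double bond, the one double bond of the ring. The formal charges of N4 and N3 are gone on the product side.

By reaction energy is meant the difference between the separate, relaxed molecules of the two sides; all energies are electronic energies in the gas phase; the geometries come from B3LYP-D3(BJ)/def2-SVP and stay the same at both levels. For this step the calculation gives a reaction energy of -67.6 kcal/mol at B3LYP-D3(BJ)/def2-SVP and of -57.2 kcal/mol at B3LYP-D3(BJ)/def2-TZVP: a shift of +10.4 kcal/mol. Among the 413 steps counted for this class, the shift has a median of +9.5 kcal/mol, eight of ten from +7.8 kcal/mol to +11.4 kcal/mol; this step is among those counted and lies inside that span. For a further step of this class, its reaction energy at B3LYP-D3(BJ)/def2-SVP plus 9.5 kcal/mol stands for the one at B3LYP-D3(BJ)/def2-TZVP, with a margin of 1.9 kcal/mol, that span's farthest reach from its median; it is the shift's spread that the margin measures: how near either level comes to the true value is another matter. For this step the rule yields -67.6 kcal/mol plus 9.5 kcal/mol, that is -58.1 kcal/mol, where B3LYP-D3(BJ)/def2-TZVP gives -57.2 kcal/mol, 0.9 kcal/mol away, inside the margin.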